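Phenyl member: `c1ccc([C:6](=[O:7])[SiH3:3])cc1>>c1ccc([C:6][O:7][SiH3:3])cc1`
Tert-butyl member: `CC(C)(C)[C:6](=[O:7])[SiH3:3]>>CC(C)(C)[C:6][O:7][SiH3:3]`

Each of the two reactions drawn here, read from left to right, is a 1,2-shift of silicon from carbon to oxygen in an acylsilane.

Same core in both: C6 has a double bond to O7 and a single bond to Si3, and Si3 carries three hydrogens. The phenyl member starts from a molecule with a benzene ring attached to C6. The tert-butyl member starts from one with a quaternary carbon bearing three methyl groups attached to C6. Bond changes are shared: Si3-O7 forms, Si3-C6 breaks, and C6-O7 drops to a single bond. The one group that differs between the members is the one on C6, phenyl or tert-butyl. Note its position: C6 loses a bond, and the group is bonded directly to C6, on a reacting atom. It keeps that bond from start to end. Each product is a carbene: C6 is left with two bonds, one to the group and one to O7, and O7 links C6 to the silyl group.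

No structure is optimised anew for either level: the geometries are those of B3LYP-D3(BJ)/def2-SVP; either member's barrier starts from the reactant at its lowest located minimum; which barrier is the lower is said only for gaps over 1.0 kcal/mol; the kind of energy and the medium stay the same throughout: electronic energy, in the gas phase.

At B3LYP/def2-SVP one finds a barrier of 33.6 kcal/mol for the phenyl member and of 35.8 kcal/mol for the tert-butyl member: the two lie 2.2 kcal/mol apart, and the phenyl member has the lower barrier.

At B3LYP-D3(BJ)/def2-SVP the barrier is 35.0 kcal/mol for the phenyl member and 37.7 kcal/mol for the tert-butyl member; between the two lies a gap of 2.7 kcal/mol, the phenyl member being the lower.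

The change from B3LYP/def2-SVP to B3LYP-D3(BJ)/def2-SVP moves the phenyl member's barrier by +1.4 kcal/mol and the tert-butyl member's by +1.9 kcal/mol; the gap, the tert-butyl member's barrier less the phenyl member's, goes from +2.2 kcal/mol to +2.7 kcal/mol: a move of 0.5 kcal/mol.

Across 98 counted pairs of 80 reactions in this class, the median size of a barrier's move is 1.6 kcal/mol, that of a gap's move 0.3 kcal/mol; 0.5 kcal/mol or less holds for eight of ten gaps; counted over the 61 pairs whose gap is called at B3LYP/def2-SVP: the same order at B3LYP-D3(BJ)/def2-SVP in 56, the other order in none, too close to call in 5; this pair is among those counted.

If a further pair of this class is in question, the gap at B3LYP/def2-SVP stands for the gap at B3LYP-D3(BJ)/def2-SVP, give or take 0.5 kcal/mol in eight cases of ten; the barriers themselves move at least twice as far: 1.6 kcal/mol in the median against 0.3 kcal/mol; these numbers leave aside how near either level comes to the truth.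

Here the gap moves by 0.5 kcal/mol and so lies within the 0.5 kcal/mol that eight of ten keep; and the order stands: the lower barrier is the phenyl member's at B3LYP/def2-SVP and at B3LYP-D3(BJ)/def2-SVP.

How often such an estimate holds was counted on some computed cases of the class; for further cases it may hold less often.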